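In `COC(=O)c1ccc([C@H:2]2[CH2:4][C:7](OC)=[N:6]2)cc1`, C2 bears one hydrogen and a benzene ring with a methyl ester group para to it, C7 bears a methoxy group and is doubly bonded to N6, C4 is a methylene group bonded to both C2 and C7, and N6 links C7 to C2 in the ring. The drawn product is `COC(=O)c1ccc(/[CH:2]=[N:6]/[C:7](OC)=[CH2:4])cc1`, an open chain in which the benzene ring stays on C2 and the methoxy group stays on C7. As drawn, from left to right, this step is a four-electron ring opening of a 1-azetine. As drawn, C4-C2 breaks. N6-C2 rises to a double bond, C4-C7 rises to a double bond, and C7-N6 drops to a single bond.

In what follows, the charges are IAO charges and the bond orders are of Wiberg's kind, in the IAO basis, at B3LYP-D3(BJ)/def2-SVP. How far has C4-C2 stretched at the transition state, and how far has its bond order moved? What do the neighbouring ring bonds show at that point? The breaking bond starts as C4-C2 measuring 1.57 Å at the reactant end of the path, and the saddle point has C4-C2 measuring 2.16 Å at the transition state. The same structure carries a C4-C2 bond order of 0.53, and C4-C2 stands at 49% of its change in bond order. Around the rest of the ring, the calculation finds a C4-C7 bond order of 1.25, an N6-C2 bond order of 1.26 and a C7-N6 bond order of 1.48.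

Which end of the breaking bond takes up charge? The path takes C4 with a charge of -0.29 e at the reactant end of the path to C4 with a charge of -0.38 e at the transition state. At the other end it takes C2 with a charge of 0.02 e at the reactant end of the path to C2 with a charge of 0.05 e at the transition state.

Where between reactant and product does this structure lie? The transition state is central, and the path has a single stage.

How high is the barrier, and where does the step end? For the energies, what follows is electronic energy at B3LYP-D3(BJ)/def2-TZVP on geometries from B3LYP-D3(BJ)/def2-SVP in the gas phase wherever nothing else is named, with each barrier counted from the minimum at the reactant end of the path. The step faces a 27.8 kcal/mol barrier in electronic energy above the minimum at the reactant end of the path at B3LYP-D3(BJ)/def2-TZVP//B3LYP-D3(BJ)/def2-SVP in the gas phase. It ends with a -1.9 kcal/mol reaction energy in electronic energy between the minima at the two ends of the path at B3LYP-D3(BJ)/def2-TZVP//B3LYP-D3(BJ)/def2-SVP in the gas phase. With the geometries unchanged, a better level, ωB97M-V/def2-TZVP, gives this step a barrier of 34.3 kcal/mol and a reaction energy of +5.4 kcal/mol. In electronic energy the path therefore ends above its start, not below. A path's ends need not be the lowest conformers: between the lowest located minima of the two sides, ωB97M-V/def2-TZVP gives an electronic reaction energy of +1.7 kcal/mol.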